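Start with the groups around the reacting atoms in `CC(=O)[N-:5]/[N+:9](C)=[N:4]/C.C[Se][CH:8]=[CH2:7]>>C[Se][C@@H:8]1[N:4](C)[N:9](C)[N:5](C(C)=O)[CH2:7]1`. The molecule on the left, `C/[N:4]=[N+:9](\C)[N-:5]C(C)=O`, is a chain of three nitrogens. N5 at one end carries an acetyl group and the formal negative charge. N9 in the middle carries a methyl group and the formal positive charge. N4 at the other end carries a methyl group and is joined to N9 by a double bond. The two formal charges cancel, so the molecule is neutral overall. The carbonyl of the acetyl group sits right next to N5, and it takes no part in the bond changes as drawn.

The molecule on the right, `[CH2:7]=[CH:8][Se]C`, is a small alkene. C8 carries a selenium atom, which in turn carries a methyl group, and C7 is a plain methylene end. Both partners therefore have two unlike ends, and the drawing has to say which end meets which.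

It does: N4, with its methyl group, bonds to C8, the carbon with the selenium on it, and N5, with its acetyl group, bonds to C7, the methylene end. Two bonds form in the same step, and the two ends of the nitrogen chain close onto the two alkene carbons. The product, `C[Se][C@H]1CN(C(C)=O)N(C)N1C`, is a saturated ring of five atoms: three nitrogens in a row and two carbons. Both formal charges are gone from it, and every nitrogen in the ring is drawn neutral. All the groups stay on the atoms where they began, and the ring carbon with the selenium on it has a defined configuration as drawn.

Each number in a solvent rests on single points at the gas-phase geometries, in electronic energy at B3LYP-D3(BJ)/def2-SVP, and is set against the gas phase; the barrier is counted from the complex of the two partners; up to 0.5 kcal/mol counts as about the same. The saddle point of this step has the exo shape. The step comes out with a barrier of 15.9 kcal/mol in the gas phase. Acetonitrile raises the barrier by 1.1 kcal/mol in the conductor-like model and raises it by 0.9 kcal/mol in SMD. Toluene raises the barrier by 0.7 kcal/mol in the conductor-like model and raises it by 0.1 kcal/mol in SMD: the second counts as about the same as in the gas phase. Acetonitrile and toluene leave the barrier about where the other does, 0.4 kcal/mol apart, both in the conductor-like model. The charges are IAO charges. The labelled atoms are the chain nitrogens N4, N5 and N9 and the alkene carbons C7 and C8: N4-C8 and N5-C7 form, while N4-N9 and C8-C7 each drop to a single bond. The labelled atoms bear 0.33 e less charge, whatever its sign, at the transition state than at the reactant end of the path. In every 100 steps computed alike whose labelled atoms bear over 0.10 e less charge, signs aside, at the transition state, acetonitrile in the conductor-like model lowers the barrier in 31, raises it in 34 and leaves it about the same in 35: this step belongs to the 34 with the higher barrier; in SMD acetonitrile raises this step's barrier.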